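`CO[C:7]1=[CH:6][C:1](=O)[C@H:4]1c1ccoc1`

The bonds to sort out here are C1-C4, C1-C6, C6-C7 and C7-C4, read off `CO[C:7]1=[CH:6][C:1](=O)[C@H:4]1c1ccoc1>>CO/[C:7]([CH:6]=[C:1]=O)=[CH:4]\c1ccoc1`. The step drawn here, read from left to right, is an electrocyclic ring opening of a cyclobutenone to a vinylketene. C1-C4 breaks, and no atom takes on a new partner. C1-C6 rises to a double bond. C7-C4 rises to a double bond. C6-C7 drops to a single bond. On the left stands a four-membered ring holding a ketone and one carbon-carbon double bond. In that ring, C1 is the carbonyl carbon, C6 carries one hydrogen, C7 bears the methoxy group, and C4 carries one hydrogen and a furan ring, joined through the furan's beta carbon. C4 is also the one stereocentre drawn on the left. On the right stands an open chain with a ketene end: the oxygen is doubly bonded to C1, and C1 is doubly bonded to C6. C6 has one hydrogen and a single bond to C7. C7 bears the methoxy group and is doubly bonded to C4, and C4 carries a hydrogen and the furan ring. The methoxy group and the furan ring are drawn on the same side of the C7-C4 double bond. Both levels are run on one set of geometries, from B3LYP-D3(BJ)/def2-SVP; all energies are electronic energies in the gas phase; by reaction energy is meant the difference between the minima at the two ends of the path. The reaction energy of this step is 1.4 kcal/mol at B3LYP-D3(BJ)/def2-SVP, 4.7 kcal/mol at ωB97M-V/def2-TZVP, a shift of +3.3 kcal/mol. For this class (127 counted steps), the shift has a median of +3.3 kcal/mol, eight of ten from +1.9 kcal/mol to +5.0 kcal/mol; this step is among those counted and lies inside that span. With a further step of this class in hand, add 3.3 kcal/mol to its reaction energy at B3LYP-D3(BJ)/def2-SVP to estimate the one at ωB97M-V/def2-TZVP, with a margin of 1.7 kcal/mol, as far as that span reaches from the median; that margin is on the change of level alone; in this class the margin exceeds half of the median shift (1.7 kcal/mol against 3.3 kcal/mol): eight of ten counted steps shift the same way, by anything from +1.9 kcal/mol to +5.0 kcal/mol, so the rule gives the direction rather than the size. On this step 1.4 kcal/mol plus 3.3 kcal/mol gives 4.7 kcal/mol, which is the value computed at ωB97M-V/def2-TZVP to the tenth; the rule aside, 3.3 kcal/mol separates the value at B3LYP-D3(BJ)/def2-SVP from the value at ωB97M-V/def2-TZVP.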